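`O=[S:2]1(=O)[CH2:7][C:4](c2cccc(Cl)c2)=[C:1](C(F)(F)F)[CH2:9]1>>O=[S:2]=O.FC(F)(F)[C:1]([C:4](c1cccc(Cl)c1)=[CH2:7])=[CH2:9]`

`O=[S:2]1(=O)[CH2:7][C:4](c2ccccn2)=[C:1](C(F)(F)F)[CH2:9]1>>O=[S:2]=O.FC(F)(F)[C:1]([C:4](c1ccccn1)=[CH2:7])=[CH2:9]`

The two reactions shown share their class: either one, taken from left to right as drawn, is a cheletropic loss of sulfur dioxide from a 3-sulfolene to a diene.

The single change between the two structures is the group on C4: a 3-chlorophenyl group in the 3-chlorophenyl member, a 2-pyridyl group in the 2-pyridyl member. The left-hand side of each reaction is a cyclic sulfone. That ring runs from S2, which bears two oxygens, through C7, C4, C1 and C9 back to S2; C4 and C1 are joined by a double bond, and C1 bears a trifluoromethyl group. The right-hand side of each reaction is two molecules: sulfur dioxide, which holds S2, and a diene, an open chain of C7, C4, C1 and C9 with methylene ends at C7 and C9. In both members, the bonds C7-S2 and C9-S2 are gone. C7-C4 rises to a double bond, C1-C9 rises to a double bond, and C4-C1 drops to a single bond. The changed group sits on C4 on each side, directly on an atom whose bonds change: on the left-hand side on the ring carbon between C7 and C1, on the right-hand side on an inner carbon of the diene. C4 itself holds no bond to S2. Within the group, the chlorine lies further off, at the meta position of its ring, and the pyridine nitrogen stands next to the ring carbon attached to C4.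

Neither the level nor the medium changes: each number is a reaction energy at B3LYP-D3(BJ)/def2-SVP in the gas phase; for both members the reaction energy is taken between the separate, relaxed molecules of the two sides, right-hand side less left-hand side; reaction energies are ranked with their signs, the more negative being the lower, and not ranked at 1.0 kcal/mol or less apart; the structures of reactants and products were optimised once, at B3LYP-D3(BJ)/def2-SVP, and their harmonic frequencies come from that level too; the zero-point-corrected energy of a molecule is its electronic energy together with what its harmonic vibrations hold at absolute zero.

Taken in electronic energy, the reaction energy is 7.7 kcal/mol in the 3-chlorophenyl member's case and 9.1 kcal/mol in the 2-pyridyl member's, so that the 3-chlorophenyl member lies 1.4 kcal/mol lower.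

In the zero-point-corrected energy, 4.4 kcal/mol is computed as the reaction energy of the 3-chlorophenyl member, 5.5 kcal/mol as that of the 2-pyridyl member; the 3-chlorophenyl member's reaction energy is the lower of the two, by 1.1 kcal/mol.

The difference, the 2-pyridyl member's reaction energy less the 3-chlorophenyl member's, is itself a reaction energy: that of a formal exchange, the 2-pyridyl member's reaction run forwards and the 3-chlorophenyl member's run backwards.

From electronic energy to the zero-point-corrected energy, -3.3 kcal/mol is the shift of the 3-chlorophenyl member's reaction energy and -3.6 kcal/mol that of the 2-pyridyl member's; the difference between the two changes by 0.3 kcal/mol, from +1.4 kcal/mol to +1.1 kcal/mol.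

In this class, where 365 pairs of 285 reactions are counted, one reaction energy shifts by 3.4 kcal/mol and a pair's difference by 0.1 kcal/mol (median sizes); in eight pairs out of ten the difference changes by 0.3 kcal/mol at most; a lower member can be named in electronic energy in 269 pairs: in the zero-point-corrected energy the same member is lower in 264, the other in none, and the call is too close in 5; that count includes this pair.

If a further pair from the class is to be judged, the difference in electronic energy is kept as the estimate in the zero-point-corrected energy, with 0.3 kcal/mol either way covering eight cases out of ten; the ranking is kept in 264 of 269 ranked pairs; single reaction energies are shifted at least twice as much, 3.4 kcal/mol against 0.1 kcal/mol in the median; whether the harmonic treatment is right in itself, these counts do not say.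

Carried over unchanged, this pair's difference would be off by 0.3 kcal/mol, within the 0.3 kcal/mol allowed; and the 3-chlorophenyl member keeps the lower reaction energy from electronic energy to the zero-point-corrected energy.

How often such an estimate holds was counted on some computed cases of the class; for further cases it may hold less often.

With the geometries unchanged, a better level, ωB97M-V/def2-TZVP, gives electronic reaction energies of +16.2 kcal/mol for the 3-chlorophenyl member and +17.8 kcal/mol for the 2-pyridyl member.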